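Student: How high is the barrier for this fragmentation, and what does each level of theory give for it?

Start with the bonds, and let the energies wait. In `[H]/N=[C:8](/[C:6](=C)[C:2](C)=O)[NH2:7]` the amino nitrogen N7 sits on C8, and C8 is joined to C6, which carries the acetyl carbon C2. To reach `C[C:2](=O)[NH2:7]` and `C=[C:6]=[C:8]=N`, C2-N7 forms, C2-C6 breaks and C8-N7 breaks. The amino group leaves C8 and arrives at C2, while the acetyl group leaves C6. C8-C6, drawn single in the reactant, rises to a double bond in the cumulated fragment. At the saddle point the reacting atoms C2, C6, C8 and N7 form a ring of four atoms.

That is what the drawn structures tell us. What they leave open is the height of the climb, and how the number depends on the level that is asked. Before any number, the convention: energies are given in electronic energy at B3LYP-D3(BJ)/def2-SVP in the gas phase, unless something else is named, and a barrier is counted from the minimum at the reactant end of the path. The saddle point and the minima on both sides of it were optimised at that level, and every other level is a single point on those structures.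

What does the geometry's own level give? The climb comes out as a 74.9 kcal/mol barrier in electronic energy above the minimum at the reactant end of the path at B3LYP-D3(BJ)/def2-SVP in the gas phase. Across the whole step the calculation finds a 32.8 kcal/mol reaction energy in electronic energy between the minima at the two ends of the path at B3LYP-D3(BJ)/def2-SVP in the gas phase.

Now take the dispersion term away and keep the basis set. That leaves a 75.0 kcal/mol barrier in electronic energy above the minimum at the reactant end of the path at B3LYP/def2-SVP//B3LYP-D3(BJ)/def2-SVP in the gas phase. Against the geometry's own level, going from B3LYP-D3(BJ)/def2-SVP to B3LYP/def2-SVP//B3LYP-D3(BJ)/def2-SVP, in electronic energy in the gas phase, moves the barrier, counted from the minimum at the reactant end of the path, by 0.2 kcal/mol, which counts as about the same.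

Two levels remain, and both use the other basis set. One of them yields a 77.3 kcal/mol barrier in electronic energy above the minimum at the reactant end of the path at M06-2X/def2-TZVP//B3LYP-D3(BJ)/def2-SVP in the gas phase. Set beside the starting level, going from B3LYP-D3(BJ)/def2-SVP to M06-2X/def2-TZVP//B3LYP-D3(BJ)/def2-SVP, in electronic energy in the gas phase, raises the barrier, counted from the minimum at the reactant end of the path, by 2.4 kcal/mol. Its answer for the whole step is a 33.1 kcal/mol reaction energy in electronic energy between the minima at the two ends of the path at M06-2X/def2-TZVP//B3LYP-D3(BJ)/def2-SVP in the gas phase.

The remaining level returns a 77.0 kcal/mol barrier in electronic energy above the minimum at the reactant end of the path at ωB97M-V/def2-TZVP//B3LYP-D3(BJ)/def2-SVP in the gas phase, and for the whole step a 35.3 kcal/mol reaction energy in electronic energy between the minima at the two ends of the path at ωB97M-V/def2-TZVP//B3LYP-D3(BJ)/def2-SVP in the gas phase. For this level's barrier, going from B3LYP-D3(BJ)/def2-SVP to ωB97M-V/def2-TZVP//B3LYP-D3(BJ)/def2-SVP, in electronic energy in the gas phase, raises the barrier, counted from the minimum at the reactant end of the path, by 2.1 kcal/mol.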